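`C[C:6](C)=[S+:7][O-:2].c1cncc(C[C:4]#[CH:8])c1>>C[C:6]1(C)[S:7][O:2][C:4](Cc2cccnc2)=[CH:8]1`

`C[C:6](C)=[S+:7][O-:2].COC(C[C:4]#[CH:8])OC>>COC(C[C:4]1=[CH:8][C:6](C)(C)[S:7][O:2]1)OC`

The two reactions drawn here belong to one class: read from left to right, each is a 1,3-dipolar cycloaddition of a sulfine (a thiocarbonyl oxide) to an alkyne.

Same in both: the sulfine. S7 is double-bonded to C6 and singly bonded to O2, with the formal plus on S7 and the formal minus on O2, and C6 carries two methyl groups. Same again on the other side: a terminal alkyne, with C8 as the end carbon holding its hydrogen and C4 as the inner carbon. Two bonds form in the 3-pyridyl member and the dimethoxymethyl member alike: C6-C8 and O2-C4. No bond is drawn as breaking outright. C6-S7 drops to a single bond, and C8-C4 goes from a triple bond to a double bond.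

The one change sits off the reacting atoms. C4 carries a methylene, and that methylene carries the varied group: a 3-pyridyl ring in the 3-pyridyl member, and a carbon bearing two methoxy groups and one hydrogen in the dimethoxymethyl member. Note for later: this group is on no reacting atom but on a neighbour of one, with the methylene standing between it and C4.

Each product is a neutral five-membered ring. Going round it: C6, S7, O2, C4, C8, back to C6. C6 keeps both methyl groups, C8 keeps its hydrogen, and C4, bonded to O2, holds the methylene with its group.

The barriers are told in electronic energy, in the gas phase; the two barriers have one kind of zero: the separated molecules; at 1.0 kcal/mol or less a gap counts as too close to call; both levels are asked on one set of geometries, optimised at B3LYP-D3(BJ)/def2-SVP.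

The barriers at M06-2X/def2-TZVP are 23.6 kcal/mol for the 3-pyridyl member and 22.2 kcal/mol for the dimethoxymethyl member; the dimethoxymethyl member's is the lower by 1.4 kcal/mol.

At ωB97M-V/def2-TZVP the calculation gives 22.7 kcal/mol for the 3-pyridyl member and 21.4 kcal/mol for the dimethoxymethyl member: the two lie 1.3 kcal/mol apart, and the dimethoxymethyl member has the lower barrier.

From M06-2X/def2-TZVP to ωB97M-V/def2-TZVP the 3-pyridyl member's barrier moves by -0.9 kcal/mol and the dimethoxymethyl member's by -0.8 kcal/mol; the dimethoxymethyl member's barrier less the 3-pyridyl member's makes a gap of -1.4 kcal/mol before the change and of -1.3 kcal/mol after, a move of 0.1 kcal/mol.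

Across 566 counted pairs of 461 reactions in this class, barriers move by 0.6 kcal/mol in the median, gaps by 0.2 kcal/mol, each taken without its sign; in eight of ten pairs the gap moves by 0.5 kcal/mol at most; of the 259 pairs whose gap is called at M06-2X/def2-TZVP, the order is kept at ωB97M-V/def2-TZVP by 251, turned round by none and too close to call for 8; this pair is among those counted.

For a further pair of this class, the gap at M06-2X/def2-TZVP stands for the gap at ωB97M-V/def2-TZVP, give or take 0.5 kcal/mol in eight cases of ten; a single barrier is another matter: its median move, 0.6 kcal/mol, is at least twice the gap's, 0.2 kcal/mol; how true either level is lies outside these numbers.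

Worked on this pair: a move of 0.1 kcal/mol, within the 0.5 kcal/mol that eight of ten keep; the order of the two holds, with the dimethoxymethyl member the lower at M06-2X/def2-TZVP as at ωB97M-V/def2-TZVP.

How often such an estimate holds was counted on some computed cases of the class; for further cases it may hold less often.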